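The structures of `C[C@@H:8]1[C:9](=O)[CH:6]=[C:7]1c1ccccc1F>>C/[CH:8]=[C:7](\c1ccccc1F)[CH:6]=[C:9]=O` place a methyl group and a hydrogen on C8. C8 is bonded to C7 and to the carbonyl carbon C9. C7 carries a phenyl ring with a fluorine on the carbon next to the point of attachment, and a double bond joins C7 to C6. C6 bears one hydrogen and is bonded to C9. The reactant's central ring therefore consists of four carbon atoms, one of them a carbonyl carbon.

Between the two drawings, C9-C8 breaks. C6-C7 drops to a single bond. C7-C8 rises to a double bond, and C9-C6 rises to a double bond as well. C9 keeps its oxygen, and an open chain takes the place of the ring, with the methyl group on its C8 end and the fluorinated phenyl ring still on C7.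

The step drawn here, read from left to right, is an electrocyclic ring opening of a cyclobutenone to a vinylketene.

The saddle point between these two structures carries several numbers, all correct, and each holds only with its definition. From which starting point is the height counted? How far does the number move when the geometries stay as they are and the level changes?

For what comes, unless something else is named, an energy here is an electronic energy at ωB97M-V/def2-TZVP on geometries from B3LYP-D3(BJ)/def2-SVP in the gas phase, and a barrier is counted from the reactant at its lowest located minimum. For this step the calculation arrives at a 28.9 kcal/mol barrier at ωB97M-V/def2-TZVP//B3LYP-D3(BJ)/def2-SVP in the gas phase, in electronic energy, above the reactant at its lowest located minimum.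

The path itself also has a minimum at its reactant end, and that minimum is a starting point of its own. Counting from it, the same saddle point carries a 28.1 kcal/mol barrier at ωB97M-V/def2-TZVP//B3LYP-D3(BJ)/def2-SVP in the gas phase, in electronic energy, above the minimum at the reactant end of the path.

Now the level, with the structures held fixed. What does each one give for this saddle point? The barrier in electronic energy above the reactant at its lowest located minimum in the gas phase, always with the saddle point and the minima on both sides as optimised at B3LYP-D3(BJ)/def2-SVP, comes to 26.0 kcal/mol at B3LYP-D3(BJ)/def2-SVP, 28.2 kcal/mol at M06-2X/def2-TZVP, 27.6 kcal/mol at PBE0-D3(BJ)/def2-TZVP, 30.8 kcal/mol at ωB97X-D/def2-SVP and 28.9 kcal/mol at ωB97M-V/def2-TZVP.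

Three of these values can also be set against the level on which the geometries were optimised. Taking them in turn, set against B3LYP-D3(BJ)/def2-SVP, M06-2X/def2-TZVP//B3LYP-D3(BJ)/def2-SVP raises the barrier, counted from the reactant at its lowest located minimum, by 2.2 kcal/mol, both in electronic energy in the gas phase. Next, set against B3LYP-D3(BJ)/def2-SVP, PBE0-D3(BJ)/def2-TZVP//B3LYP-D3(BJ)/def2-SVP raises the barrier, counted from the reactant at its lowest located minimum, by 1.6 kcal/mol, both in electronic energy in the gas phase. Finally, set against B3LYP-D3(BJ)/def2-SVP, ωB97X-D/def2-SVP//B3LYP-D3(BJ)/def2-SVP raises the barrier, counted from the reactant at its lowest located minimum, by 4.8 kcal/mol, both in electronic energy in the gas phase.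

Where does the step lead, once the chain has opened? The step has a reaction energy of 2.7 kcal/mol at ωB97M-V/def2-TZVP//B3LYP-D3(BJ)/def2-SVP in the gas phase, in electronic energy, between the minima at the two ends of the path. The path shows a reaction energy of 2.3 kcal/mol at B3LYP-D3(BJ)/def2-SVP in the gas phase, in electronic energy, between the minima at the two ends of the path.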